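`c1ccc([CH:4]=[N+:9]=[N-:3])cc1.C/[CH:5]=[CH:1]\C=O`

The bonds to be made and broken run between the labelled atoms C4, N9, N3, C5 and C1 of `c1ccc([CH:4]=[N+:9]=[N-:3])cc1.C/[CH:5]=[CH:1]\C=O>>C[C@H:5]1[C@H:4](c2ccccc2)[N:9]=[N:3][C@H:1]1C=O`. As drawn, from left to right, this step is a 1,3-dipolar cycloaddition of a diazo compound to an alkene.

What stands on the left? `c1ccc([CH:4]=[N+:9]=[N-:3])cc1` is phenyldiazomethane. C4 carries one hydrogen and the phenyl ring and is double-bonded to N9, which has the formal positive charge; the terminal N3 has the formal negative charge. `C/[CH:5]=[CH:1]\C=O` is the cis form of crotonaldehyde. Its carbon-carbon double bond is C5-C1: C5 carries the methyl group and one hydrogen, and C1 carries the formyl group and one hydrogen.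

What is new on the right? C4-C5 forms and joins the diazo carbon to the carbon with the methyl group. N3-C1 forms and joins the terminal nitrogen to the carbon with the formyl group.

What is gone? C4-N9 drops to a single bond, and C5-C1 drops to a single bond. Every pair of atoms bonded on the left stays linked on the right.

What molecule results? The right side is `C[C@@H:5]1[C@H:1](C=O)[N:3]=[N:9][C@H:4]1c1ccccc1`, a single pyrazoline with a ring of five atoms, in the order C5, C4, N9, N3, C1. It has no formal charges, and C4, C5 and C1 are drawn as stereocentres.

Both levels are run on one set of geometries, from B3LYP-D3(BJ)/def2-SVP; the energies are electronic, in the gas phase; reaction energies are differences between the separate, relaxed molecules of the two sides. At B3LYP-D3(BJ)/def2-SVP this step's reaction energy is -23.0 kcal/mol; at ωB97M-V/def2-TZVP it is -32.4 kcal/mol; the shift is -9.4 kcal/mol. Over 719 counted steps of this class, the shift has its median at -5.9 kcal/mol; -7.4 kcal/mol to -4.4 kcal/mol holds eight of ten; this step is among those counted and lies under that span. On a further step of the class, the reaction energy at ωB97M-V/def2-TZVP is estimated as the one at B3LYP-D3(BJ)/def2-SVP less 5.9 kcal/mol; the margin is 1.5 kcal/mol (how far the span above reaches from its median); the margin tells how well the one level can stand in for the other in this class, not how accurate either is. Applied to this step, the rule turns -23.0 kcal/mol into -28.9 kcal/mol (less 5.9 kcal/mol), against -32.4 kcal/mol at ωB97M-V/def2-TZVP, a gap of 3.5 kcal/mol, outside the margin.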